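`N#CC/[CH:7]=[CH:4]/[CH2:6][B:3](Cl)Cl>>N#CC[C@H:7]([CH:4]=[CH2:6])[B:3](Cl)Cl`

`FC(F)(F)c1cccc(/[CH:7]=[CH:4]/[CH2:6][B:3](Cl)Cl)c1>>FC(F)(F)c1cccc([C@@H:7]([CH:4]=[CH2:6])[B:3](Cl)Cl)c1`

Taken from left to right as drawn, each of the two reactions is a 1,3-borotropic shift of an allylboron compound.

Same in both: boron B3 with its two chlorines, and the three-carbon chain C6, C4, C7. Left-hand side, for the cyanomethyl member and the 3-(trifluoromethyl)phenyl member alike: B3 is attached to C6, a methylene carbon, and the double bond lies between C4 and C7. Right-hand side: B3 is attached to C7, and the double bond is terminal, with C6 as its methylene end. Note to self, the bond changes are one list for both members. B3-C7 forms and B3-C6 breaks. C6-C4 rises to a double bond, and C4-C7 drops to a single bond. On the right, C7 is a stereocentre as drawn, with hydrogen, B3, C4 and the varied group around it.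

The one thing that differs between members is that group on C7. In the cyanomethyl member it is a methylene carbon bearing a cyano group. In the 3-(trifluoromethyl)phenyl member it is a benzene ring joined to C7 through one ring carbon, with the trifluoromethyl group meta to that carbon. On both sides of each reaction the group stands directly on C7, an atom whose bonds change: an alkene carbon on the left, the boron-bearing carbon on the right. The cyano group and the trifluoromethyl group are further off, each within its own substituent.

Gas phase and electronic energy are common to the four reaction energies; a difference of 1.0 kcal/mol or less is too close to call; above that, the lower reaction energy is the more negative or less positive one; right-hand side less left-hand side, taken between the reactant and the product, each at its lowest located minimum: that is either member's reaction energy; the same structures, those optimised at B3LYP-D3(BJ)/def2-SVP, are used at both levels.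

Taken at M06-2X/def2-TZVP, the reaction energy is 2.2 kcal/mol in the cyanomethyl member's case and 5.5 kcal/mol in the 3-(trifluoromethyl)phenyl member's: the cyanomethyl member is lower in reaction energy by 3.3 kcal/mol.

The cyanomethyl member has a reaction energy of 2.2 kcal/mol at ωB97M-V/def2-TZVP, the 3-(trifluoromethyl)phenyl member one of 4.4 kcal/mol: a difference of 2.2 kcal/mol, and the cyanomethyl member lies lower.

The difference, the 3-(trifluoromethyl)phenyl member's reaction energy less the cyanomethyl member's, is itself a reaction energy: that of a formal exchange, the 3-(trifluoromethyl)phenyl member's reaction run forwards and the cyanomethyl member's run backwards.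

On going from M06-2X/def2-TZVP to ωB97M-V/def2-TZVP the reaction energy of the cyanomethyl member shifts by 0.0 kcal/mol, the one of the 3-(trifluoromethyl)phenyl member by -1.1 kcal/mol: the difference goes from +3.3 kcal/mol to +2.2 kcal/mol, a change of 1.1 kcal/mol.

For this class the count runs over 130 pairs, which draw on 95 reactions: one reaction energy shifts by 0.4 kcal/mol and a pair's difference by 0.6 kcal/mol (median sizes); in eight pairs out of ten the difference changes by 1.0 kcal/mol at most; a lower member is named at M06-2X/def2-TZVP in 99 pairs; at ωB97M-V/def2-TZVP that member stays lower in 95, gives way in none, and the call is too close in 4; this pair was itself counted for the class.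

If a pair is a new one of this class, the difference at ωB97M-V/def2-TZVP can be put equal to the one at M06-2X/def2-TZVP, a rule that is off by 1.0 kcal/mol or less eight times out of ten; of the 99 ranked pairs the ranking survives in 95; in this class one reaction energy alone shifts no more than a difference changes: 0.4 kcal/mol against 0.6 kcal/mol in the median; the counts compare one setting with the other and give no verdict on either level.

This pair: a change of 1.1 kcal/mol in the difference, outside the 1.0 kcal/mol that covers eight pairs in ten; and the cyanomethyl member keeps the lower reaction energy from M06-2X/def2-TZVP to ωB97M-V/def2-TZVP.

How often such an estimate holds was counted on some computed cases of the class; for further cases it may hold less often.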